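`CC(C)=[C:9]=[O:5].CS[CH:6]=[C:4]=O`

Notes on the ketene pair, for later use. Two bonds have to be made here: C6-C9 forms and C4-O5 forms. Two others change order: C6-C4 drops to a single bond, and C9-O5 drops to a single bond. The partners are `CC(C)=[C:9]=[O:5]`, which brings C9 and O5, and `CS[CH:6]=[C:4]=O`, which brings C6 and C4. The product `CS[C@@H:6]1[C:4](=O)[O:5][C:9]1=C(C)C` carries a four-membered ring. C6 keeps its sulfur group, C4 keeps its carbonyl oxygen, and C9 keeps the double bond to the carbon with the two methyl groups. As drawn, from left to right, this step is a [2+2] cycloaddition of two ketenes to a 4-alkylidene beta-lactone (the diketene type).

All of this runs through one saddle point, yet that saddle point can be quoted as several numbers. How high is the barrier, and in which kind of energy? And counted from where?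

Energies are given in electronic energy at ωB97M-V/def2-TZVP//B3LYP-D3(BJ)/def2-SVP in the gas phase, unless something else is named, and a barrier is counted from the separated molecules. On that footing the calculation gives a barrier in electronic energy above the separated molecules at ωB97M-V/def2-TZVP//B3LYP-D3(BJ)/def2-SVP in the gas phase that comes to 22.7 kcal/mol.

Now the kinds of energy, one at a time, starting from that bare electronic number. With zero-point energy the step has a barrier in electronic energy with zero-point energy above the separated molecules at ωB97M-V/def2-TZVP//B3LYP-D3(BJ)/def2-SVP in the gas phase that comes to 23.6 kcal/mol. Enthalpy is next, and there the step has a barrier in enthalpy above the separated molecules at ωB97M-V/def2-TZVP//B3LYP-D3(BJ)/def2-SVP in the gas phase that comes to 23.0 kcal/mol. Free energy comes next, and with harmonic vibrations the step shows a barrier in free energy (harmonic, 1 atm) above the separated molecules at ωB97M-V/def2-TZVP//B3LYP-D3(BJ)/def2-SVP in the gas phase that comes to 36.1 kcal/mol. The treatment of low modes after Grimme gives each vibration an entropy between that of a harmonic oscillator and that of a free rotor, closer to the rotor the softer the vibration, while zero-point energy and enthalpy stay harmonic. With that treatment the step shows a barrier in free energy (low modes after Grimme, 1 atm) above the separated molecules at ωB97M-V/def2-TZVP//B3LYP-D3(BJ)/def2-SVP in the gas phase that comes to 36.6 kcal/mol. The standard state is the last item, and the harmonic treatment then has a barrier in free energy (harmonic, 1 M) above the separated molecules at ωB97M-V/def2-TZVP//B3LYP-D3(BJ)/def2-SVP in the gas phase that comes to 34.2 kcal/mol. The low-mode treatment in that standard state has a barrier in free energy (low modes after Grimme, 1 M) above the separated molecules at ωB97M-V/def2-TZVP//B3LYP-D3(BJ)/def2-SVP in the gas phase that comes to 34.7 kcal/mol.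

Now the zero. What happens to the count with the other starting point? The bare electronic count from that zero comes out as a barrier in electronic energy above the complex of the two partners at ωB97M-V/def2-TZVP//B3LYP-D3(BJ)/def2-SVP in the gas phase that comes to 26.3 kcal/mol. The low-mode free energy from that zero comes out as a barrier in free energy (low modes after Grimme, 1 M) above the complex of the two partners at ωB97M-V/def2-TZVP//B3LYP-D3(BJ)/def2-SVP in the gas phase that comes to 28.3 kcal/mol. How far apart do the two zeros lie? Counted from the complex of the two partners the barrier in electronic energy at B3LYP-D3(BJ)/def2-SVP in the gas phase is 5.4 kcal/mol higher than counted from the separated molecules. Keep basis-set superposition in mind: with a double-zeta basis, partners that sit close use each other's basis functions, so the complex and the saddle point both come out a few kcal/mol too low relative to the separated molecules.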